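The nitrile oxide `N#C[C:1]#[N+:4][O-:9]` carries a cyano group on C1, the carbon end of its reacting chain. C1 is joined to N4, which bears the formal positive charge, and N4 is joined to O9, which bears the formal negative charge and no further substituent. In the alkene `[CH2:8]=[C:2](CC)C(=O)OC`, C2 bears an ethyl group and an ester group, while C8 is a plain methylene end. Each partner has two distinct ends, and two pairings are open. In both of them a ring of five atoms closes, made up of C1, N4, O9, C2 and C8.

On the substituted carbon at carbon path, C1-C2 and O9-C8 form, and the product is `CC[C@@:2]1(C(=O)OC)[CH2:8][O:9][N:4]=[C:1]1C#N`, with the ethyl and ester groups on the ring carbon bonded to C1. On the substituted carbon at oxygen path, C1-C8 and O9-C2 form, and the product is `CC[C@@:2]1(C(=O)OC)[CH2:8][C:1](C#N)=[N:4][O:9]1`, with those groups on the ring carbon bonded to O9. As drawn, C2-C8 drops to a single bond on both paths, and C1-N4 goes from a triple to a double bond.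

The forecaster reasoned that joining C1 to C2 would press the cyano-bearing carbon against the ethyl and ester groups and raise the barrier. The forecaster judged that O9 would be a small end and would tolerate those groups on C2 far better. It reasoned that sending C1 to C8 would avoid this. The forecaster argued that the cyano group would make the nitrile oxide strongly electron-poor, so the alkene's occupied orbital and the partner's empty orbital should gain weight in their interaction. The alkene's occupied orbital was thought to have its larger lobe on C8 because the ester should withdraw density from C2. The empty orbital should be larger on C1 than on O9. Matching large lobe to large lobe should again lead to C1-C8, with O9 closing onto C2. The forecaster expected that the substituted carbon at oxygen path would have the lower barrier by a moderate but clear margin.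

Unless something else is named, an energy here is an electronic energy at ωB97M-V/def2-TZVP on geometries from B3LYP-D3(BJ)/def2-SVP in the gas phase, and a barrier is counted from the separated molecules. On the ordering of the paths, the blind forecast that the substituted carbon at oxygen path would have the lower barrier holds: the barrier in electronic energy above the separated molecules at ωB97M-V/def2-TZVP//B3LYP-D3(BJ)/def2-SVP in the gas phase on the substituted carbon at carbon path, 12.3 kcal/mol, is higher than that on the substituted carbon at oxygen path, 10.0 kcal/mol. The blind forecast of 3.5 kcal/mol for the gap by which the substituted carbon at oxygen path would lie below the other, both barriers taken in electronic energy above the separated molecules at ωB97M-V/def2-TZVP//B3LYP-D3(BJ)/def2-SVP in the gas phase, came out 1.2 kcal/mol too large, which counts as a hit.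

Set side by side, the barrier in electronic energy above the separated molecules at ωB97M-V/def2-TZVP//B3LYP-D3(BJ)/def2-SVP in the gas phase of the substituted carbon at carbon path lies 2.3 kcal/mol above that of the substituted carbon at oxygen path. In the calculation, the substituted carbon at oxygen path is favoured over the substituted carbon at carbon path, of the paths computed.

What do the two transition states look like? In both, the ester carbonyl group is s-cis to the reacting C2-C8 double bond, and in each the reacting atoms form a ring of five atoms. The charges are IAO charges and the bond orders are of Wiberg's kind, in the IAO basis, at B3LYP-D3(BJ)/def2-SVP. The transition state is early in both paths. One optimised structure has C1-C2 at 2.26 Å and O9-C8 at 2.25 Å at the transition state of the substituted carbon at carbon path. The other has C1-C8 at 2.20 Å and O9-C2 at 2.48 Å at the transition state of the substituted carbon at oxygen path.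

Next come the charges. The two paths are about the same in the charge on C1 and the charge on O9, all at the transition state. The alkene carbons are where the two structures can be told apart. The calculation has a charge of -0.05 e on C2 at the transition state of the substituted carbon at carbon path and a charge of -0.21 e on C8. The other path carries a charge of 0.00 e on C2 at the transition state of the substituted carbon at oxygen path and a charge of -0.27 e on C8.

Each path ends in its own ring. The reaction energy in electronic energy between the separate, relaxed molecules of the two sides at ωB97M-V/def2-TZVP//B3LYP-D3(BJ)/def2-SVP in the gas phase on the substituted carbon at carbon path, -49.7 kcal/mol, is higher than that on the substituted carbon at oxygen path, -52.1 kcal/mol. The two barriers can also be read on the geometries' own footing, where the barrier in electronic energy above the separated molecules at B3LYP-D3(BJ)/def2-SVP in the gas phase on the substituted carbon at carbon path, 8.7 kcal/mol, is higher than that on the substituted carbon at oxygen path, 6.3 kcal/mol.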